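For the reaction `[H]/[N:1]=[N:4]/CC.C[CH:7]([CH3:6])[CH3:2]>>C[CH:7]=[CH2:6].CC[N:4]([NH2:1])[CH3:2]`, how high is the barrier, and what is the reaction energy? The answer is wanted in the following convention. Bond orders (Wiberg, IAO basis) and IAO charges are ours, at B3LYP-D3(BJ)/def2-SVP on the geometries of the RGD1 data set. The saddle point and the energies are that set's own: electronic energies at B3LYP-D3/TZVP in the gas phase, each side as the set optimised it, each molecule on its own. The set assigned the saddle point to this reaction with a trained classifier, and it reports no path followed from it at a DFT level.

The solution begins with the drawn structures. In the reactants, H6 is bonded to C6, and the methyl carbon C2 is bonded to C7; N1 and N4 share a double bond. In the products, the former H6 is bonded to N1 and C2 to N4, C6 and C7 share a double bond, and the two nitrogen atoms share a single bond. Two bonds form, H6-N1 and C2-N4, and two bonds break, C6-H6 and C7-C2. The reacting atoms N1, H6, C6, C7, C2 and N4 form a ring of six atoms at the transition state.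

How far apart are the reacting atoms there? The optimised saddle point has H6-N1 at 1.18 Å and C2-N4 at 2.37 Å and C6-H6 at 1.49 Å and C7-C2 at 2.30 Å at the transition state. Which of the two new bonds has come further? By the computed bond orders, at the transition state, C2-N4 is less advanced than H6-N1: H6-N1 stands at 64% of its change in bond order at the transition state, and C2-N4 stands at 35% of its change in bond order. How does the hydrogen stand between its two partners? Here C6-H6 and H6-N1 are about equally far along at the transition state. Where does the saddle point stand overall? In the calculation on average the four forming and breaking bonds stand at 55% of their change in bond order at the transition state, and the transition state is central.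

How high is the climb? The calculation finds an 88.0 kcal/mol barrier above the separate reactants. How do the two sides compare in energy? The result is a 9.3 kcal/mol reaction energy. The way back has a 78.7 kcal/mol reverse barrier above the separate products.

Answer: a barrier of 88.0 kcal/mol above the separate reactants at B3LYP-D3/TZVP; a reaction energy of 9.3 kcal/mol at B3LYP-D3/TZVP.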